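`C=CC[N:3]=[N+:9]=[N-:1].COC(=O)C[C:7]#[CH:8]`

What does replacing the (methoxycarbonyl)methyl group on C7 by a 4-acetylphenyl group do to the barrier and to the transition state of this azide-alkyne cycloaddition?

The ring in which the bonds change has five atoms: N3, N9 and N1 of the azide `C=CC[N:3]=[N+:9]=[N-:1]`, and C7 and C8 of the alkyne, which is `COC(=O)C[C:7]#[CH:8]` in the (methoxycarbonyl)methyl member and `CC(=O)c1ccc([C:7]#[CH:8])cc1` in the 4-acetylphenyl member. The two reactions are drawn as `C=CC[N:3]=[N+:9]=[N-:1].COC(=O)C[C:7]#[CH:8]>>C=CC[n:3]1[n:9][n:1][cH:8][c:7]1CC(=O)OC` and `C=CC[N:3]=[N+:9]=[N-:1].CC(=O)c1ccc([C:7]#[CH:8])cc1>>C=CC[n:3]1[n:9][n:1][cH:8][c:7]1-c1ccc(C(C)=O)cc1`. In each of them N3-C7 forms and N1-C8 forms. The azide is identical in both members, down to the allyl chain on N3.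

The group that varies stands on C7, an atom that gains a bond, N3-C7. In one member C7 is joined to the methylene carbon of the (methoxycarbonyl)methyl group, with the ester group beyond it. In the other C7 is joined directly to a carbon of the benzene ring, with the acetyl group at the para position. C8, which gains N1-C8, carries a hydrogen in both members.

Several questions are open. How high is the barrier in each member? How far has N3-C7 come at the transition state, with the varied group on its carbon? How far has N1-C8 come, at the other end of the alkyne? Where does each reaction end?

Unless something else is named, barriers are counted from the separated molecules and given in electronic energy, in the gas phase, at ωB97M-V/def2-TZVP//B3LYP-D3(BJ)/def2-SVP. Setting the two members side by side in the calculation, from the (methoxycarbonyl)methyl member to the 4-acetylphenyl member the barrier in electronic energy above the separated molecules at ωB97M-V/def2-TZVP//B3LYP-D3(BJ)/def2-SVP in the gas phase goes up by 1.9 kcal/mol, from 16.5 kcal/mol to 18.4 kcal/mol.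

What do the two transition states look like? Charges are IAO charges and bond orders are Wiberg bond orders in the IAO basis, at B3LYP-D3(BJ)/def2-SVP. The carbon that bears the varied group points to N3-C7, and the distance to ask about beside it is N1-C8. N1-C8 at the transition state of the (methoxycarbonyl)methyl member, 2.11 Å, is shorter than N3-C7, 2.24 Å. Turning to the other member, N1-C8 at the transition state of the 4-acetylphenyl member, 2.13 Å, is shorter than N3-C7, 2.23 Å.

How far along is each bond in terms of its change over the step? At the transition state of the (methoxycarbonyl)methyl member, N1-C8 and N3-C7 are about equally far along, and N1-C8 and N3-C7 are about equally far along at the transition state of the 4-acetylphenyl member. Along the path as a whole, the transition state is early in both members. Set side by side, the two members are about the same in the N3-C7 distance, the N1-C8 distance, the charge on N3, the charge on N1, the charge on C7 and the charge on C8, all at the transition state.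

Where does each reaction end? In the calculation, the reaction energy in electronic energy between the separate, relaxed molecules of the two sides at ωB97M-V/def2-TZVP//B3LYP-D3(BJ)/def2-SVP in the gas phase for the 4-acetylphenyl member, -74.9 kcal/mol, is higher than that for the (methoxycarbonyl)methyl member, -77.7 kcal/mol.

One further pair of barriers comes from the geometry optimisation itself: the barrier in electronic energy above the separated molecules at B3LYP-D3(BJ)/def2-SVP in the gas phase for the 4-acetylphenyl member, 12.4 kcal/mol, is higher than that for the (methoxycarbonyl)methyl member, 9.3 kcal/mol.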